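`C#[C:8][CH2:3][CH:1](O)[OH:2]`

C1 carries two hydroxyl groups, one of them with the oxygen O2, and C1 is bonded to the methylene carbon C3. The other neighbour of C3 is C8, the inner carbon of a terminal alkyne. As drawn, the step is `C#[C:8][CH2:3][CH:1](O)[OH:2]>>O[CH:1]=[CH2:3].C#[C:8][OH:2]`. O2-C8 forms, C3-C8 breaks, C1-O2 breaks and C1-C3 rises to a double bond. The second hydroxyl group stays on C1, and the alkyne keeps its triple bond, with C8 now bearing O2. The reacting atoms form a ring of four atoms at the transition state: O2, C1, C3 and C8.

From these structures the forecaster reasoned that O2 would have to travel across a cramped ring with no favourable orbital pathway. The forecaster thought that the products should lie far above a diol with an intact alkyne, and it concluded that the step should be strongly uphill. The forecaster judged that the ring and the uphill energy should together make the barrier high. It reasoned that the transition state should resemble the products and lie late on the path. The forecaster argued that the second hydroxyl group should stabilise positive character at C1 by lone pair donation. C1-O2 should then loosen earlier than O2-C8 forms, and C3-C8 should trail. A first change that ran ahead of the others should give a path in two stages around one transition state.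

Energies are given in electronic energy at B3LYP-D3(BJ)/def2-SVP in the gas phase, unless something else is named, and a barrier is counted from the minimum at the reactant end of the path. By bond order is meant the Wiberg bond order in the IAO basis. The atoms to watch along the path are O2, C8, C3 and C1: 1% into the stretch of the path in which the bonds change, the electronic energy at B3LYP-D3(BJ)/def2-SVP in the gas phase stands at 29.0 kcal/mol above the minimum at the reactant end of the path; O2-C8 is 2.11 Å long (bond order 0.07), C3-C8 is 1.47 Å long (1.04), C1-O2 is 1.51 Å long (0.88).

Where does the transition state lie? The transition state lies at 37% of the stretch of the path in which the bonds change. The blind forecast that the transition state would be late does not hold: the three forming and breaking bonds have made 47% of their change in bond order at the transition state, on average: by that measure (under 40% early, over 60% late) it is central; where it lies on the way, in per cent of the stretch, is another measure.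

How high does the saddle point stand? The climb comes out as an 83.6 kcal/mol barrier in electronic energy above the minimum at the reactant end of the path at ωB97M-V/def2-TZVP//B3LYP-D3(BJ)/def2-SVP in the gas phase. Beside it stands a 78.8 kcal/mol barrier in electronic energy above the minimum at the reactant end of the path at B3LYP-D3(BJ)/def2-SVP in the gas phase. The blind forecast of 62.0 kcal/mol for the barrier in electronic energy above the minimum at the reactant end of the path at B3LYP-D3(BJ)/def2-SVP in the gas phase lies 16.8 kcal/mol under the calculated value.

Do the bonds change together or one after the other? Along the path O2-C8 changes before C3-C8, and along the path C1-O2 changes before C3-C8. The three bonds can be placed on the stretch: O2-C8 reaches half of its change at 30% of the stretch of the path in which the bonds change, C1-O2 reaches half of its change at 30% of that stretch, and C3-C8 reaches half of its change at 76% of that stretch. On the sequence of the bonds, the blind forecast that C1-O2 would change before O2-C8 along the path does not hold: along the path C1-O2 and O2-C8 change together. For the shape of the path as a whole, the forecast that the path would run in two stages holds: the path runs in two stages through a single transition state, with no minimum between them.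

Turn now to C3-C8 and its neighbour O2-C8: 75% into the stretch of the path in which the bonds change, the electronic energy at B3LYP-D3(BJ)/def2-SVP in the gas phase stands at 69.2 kcal/mol above the minimum at the reactant end of the path; O2-C8 is 1.38 Å long (bond order 0.99), C3-C8 is 1.79 Å long (0.56), C1-O2 is 2.52 Å long (0.06).

At 75% of that stretch the path is not yet at its end: the energy there lies 42.6 kcal/mol above the minimum at the product end of the path. The calculation gives a reaction energy of 26.6 kcal/mol in electronic energy between the minima at the two ends of the path at B3LYP-D3(BJ)/def2-SVP in the gas phase.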